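`C[C:7](N)([OH:1])[CH2:4][C:8](O)=[O:3]`

The forecaster thought at once of a fragmentation through a ring, with the hydroxyl hydrogen H1 handed across while the carbon chain parts. What has to be known before such a thought can be weighed? To begin with, what the structures themselves say.

The reactant is `C[C:7](N)([OH:1])[CH2:4][C:8](O)=[O:3]`. C7 carries a methyl group, an amino group and the hydroxyl group made of O1 and H1, and it is joined to the methylene carbon C4, which in turn is joined to the acid carbon C8 with its carbonyl oxygen O3. The products are `C[C:7](N)=[O:1]` and `O[C:8]([OH:3])=[CH2:4]`. Reading one side against the other, O1-H1 breaks, O3-H1 forms and C7-C4 breaks. C7-O1 rises to a double bond, C4-C8 rises to a double bond, and C8-O3 drops to a single bond. The reacting atoms O1, H1, O3, C8, C4 and C7 close a ring of six.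

How high should the barrier be? The forecaster reasoned that the amino group on C7 would push electrons into the developing carbonyl group and so ease the departure of the C4 fragment. It reasoned that the acid group would take up the migrating hydrogen readily and would spread the negative character building on C4 onto O3. Against this, the forecaster held that the second product would be a high-energy tautomer and that cutting a carbon-carbon single bond in a neutral molecule without a medium would be costly. Its guess for the barrier was expected to balance these two sides.

How should the transition state look? The forecaster expected the carbon-carbon bond to be stretched but still partly in place, since it thought that the hydrogen transfer would run somewhat in front of the heavy-atom cleavage. The hydrogen was expected to lie roughly midway between the two oxygens. The forecaster judged that both events would be about midway and that the energy change of the reaction would be small, so it expected a central transition state.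

Now to what the calculation gives, geometry before energy. Where do the three forming and breaking bonds stand at the saddle point? It shows lengths of 1.32 Å for O3-H1 and 1.12 Å for O1-H1 and 2.35 Å for C7-C4 at the transition state. For reference, the starting minimum has C7-C4 at 1.56 Å at the reactant end of the path and O1-H1 at 0.97 Å. Is this a true saddle point, and what moves in it? It has a single imaginary frequency of 671i cm-1, and O3-H1 makes up 56% of the stretching of the three forming and breaking bonds in the imaginary mode.

Lengths alone do not tell how much bonding is left, and a second measure is needed: by bond order is meant the Wiberg bond order in the IAO basis, by charge the IAO charge, at B3LYP-D3(BJ)/def2-SVP. By that measure, C7-C4 has covered 71% of the way to its product bond order at the transition state, while O3-H1 has covered 43% of the way to its product bond order. The forecaster's guess that the hydrogen transfer would run in front of the carbon-carbon cleavage therefore does not hold. Between the two bonds to hydrogen, at the transition state, O1-H1 and O3-H1 are about equally far along. Over all three, the three forming and breaking bonds have made 52% of their change in bond order on average at the transition state. As for the course of the path, the path runs in one stage.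

What does the climb cost? A convention has to be fixed beforehand: barriers are counted from the minimum at the reactant end of the path; unless something else is named they are given in electronic energy, in the gas phase, at ωB97M-V/def2-TZVP//B3LYP-D3(BJ)/def2-SVP. The calculation gives a 32.6 kcal/mol barrier in electronic energy above the minimum at the reactant end of the path at ωB97M-V/def2-TZVP//B3LYP-D3(BJ)/def2-SVP in the gas phase. Across the whole step it gives a reaction energy of 10.8 kcal/mol in electronic energy between the minima at the two ends of the path at ωB97M-V/def2-TZVP//B3LYP-D3(BJ)/def2-SVP in the gas phase.

There remain the guesses, one by one. On the energy, the blind forecast of 35.0 kcal/mol for the barrier in electronic energy above the minimum at the reactant end of the path at ωB97M-V/def2-TZVP//B3LYP-D3(BJ)/def2-SVP in the gas phase came out 2.4 kcal/mol too high. On the new bond to hydrogen, the blind forecast of 1.25 Å for O3-H1 at the transition state came out 0.07 Å too short, which counts as a hit. On the carbon-carbon distance, the forecast of 2.10 Å for C7-C4 came out 0.25 Å too short. On the place of the saddle point along the path, the blind forecast that the transition state would be central holds: the saddle point is central.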